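Begin with the groups on the reacting atoms, as drawn: `c1cc([C@@H](n2ccnc2)[CH:8]=[CH2:6])ccc1-c1ccc(cc1)F.c1cc(ccc1F)[C:2]#[N+:3][O-:5]>>[O:5]1[C@@H:8]([C@@H](c2ccc(-c3ccc(F)cc3)cc2)n2ccnc2)[CH2:6][C:2](=[N:3]1)c1ccc(F)cc1`. In the substrate, C6 is the terminal methylene end of the alkene. C8 carries one hydrogen and a neighbouring carbon, and that carbon bears an imidazole ring and an aryl ring with a fluorophenyl group on it. In the fluorophenyl nitrile oxide, C2 carries the fluorinated ring, N3 sits between C2 and O5, and O5 is the formally negative end. C6-C2 forms, C8-O5 forms, C6-C8 becomes single, and C2-N3 goes from triple to double. The product holds a five-membered ring.

The reaction is a cycloaddition of a nitrile oxide to a terminal alkene.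

The forecaster judged the alkene to be unactivated. It reasoned that the carbon next to C8 would offer no conjugation to the reacting double bond. The forecaster expected a barrier close to that of a simple alkene with a nitrile oxide. It thought that bending the nitrile oxide at C2 and N3 would be the main cost. The forecaster also reasoned that the two partners would bind to each other before reaction, and that part of this binding would be lost at the ordered transition state.

For the geometry, the forecaster reasoned that C6-C2 would be the shorter forming bond, because C2 with the terminal C6 should be the stronger interaction. It also expected O5 to stay farther from C8, because the substituent on C8 should hold it back. The source of both geometries and energies is OrbMol v2, which is a neural network potential. The potential aims to copy ωB97M-V/def2-TZVPD. Energies and geometries both carry a correction from a small network taught on like steps at the potential's target DFT level.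

The optimised structure has a C6-C2 separation of 2.17 Å and C8-O5 at 2.27 Å in the transition state. The forecast of 2.25 Å for C6-C2 turned out 0.08 Å too long. The guess of 2.40 Å for C8-O5 proved 0.13 Å too long.

How much bonding is present in that structure? GFN2-xTB supplied charges and Wiberg bond orders. The new bonds show a bond order of 0.27 for C6-C2 at the saddle point and a bond order of 0.19 for C8-O5. Alongside them stand a bond order of 1.69 for C6-C8, a bond order of 2.06 for C2-N3 and a bond order of 1.38 for N3-O5.

Which partner gives electrons? The substrate has given up electron density at the saddle point, and the fluorophenyl nitrile oxide has taken up electron density at the transition state.

Now for the height of the climb. The zero is the partners' complex, with gas-phase electronic energy. The climb comes out as a 22.2 kcal/mol barrier. The blind forecast of 15.0 kcal/mol for the barrier was 7.2 kcal/mol too low. On the product side stands a -41.8 kcal/mol reaction energy, between the minima at either end. The barrier is counted from a single conformer and arrangement of the partners, and a lower one is not ruled out.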